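In `COC(=O)[C:3]1=[CH:1][CH:7]=[CH:2]C1.FC(F)C[CH:9]=[O:4]>>COC(=O)[C@:3]12C[C@H:2]([CH:7]=[CH:1]1)[C@H:9](CC(F)F)[O:4]2`, two new bonds have to be made: C2-C9 forms and C3-O4 forms, and no bond is drawn as breaking outright. C1-C3 drops to a single bond, C2-C7 drops to a single bond, C9-O4 drops to a single bond, and C7-C1 rises to a double bond. The step drawn here, read from left to right, is a hetero-Diels-Alder reaction of a diene with a heterodienophile.

The aldehyde carbon C9 carries the difluoroethyl chain, and its oxygen O4 becomes attached to C3, the ring carbon that bears the ester group. The five-membered ring of the starting material holds C3, C1, C7, C2 and one methylene carbon, and that carbon links C2 and C3 in the product as well.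

The saddle point of this step and the minima on both sides were optimised at B3LYP-D3(BJ)/def2-SVP in the gas phase. At that saddle point the reacting atoms form a ring of six atoms, and the transition state is endo, with the ester carbonyl group s-trans to the reacting C1-C3 double bond. Each other level named here is a single point on those optimised structures. How high is the barrier at the level of the geometry? What does each of the other levels give for this saddle point, and how far does each number lie from the first?

Unless something else is named, barriers are counted from the separated molecules and given in electronic energy, in the gas phase, at B3LYP-D3(BJ)/def2-SVP. The climb to this saddle point comes out as a barrier of 17.8 kcal/mol at B3LYP-D3(BJ)/def2-SVP in the gas phase, in electronic energy, above the separated molecules. One single-point calculation yields a barrier of 25.5 kcal/mol at B3LYP/6-31G(d)//B3LYP-D3(BJ)/def2-SVP in the gas phase, in electronic energy, above the separated molecules. The other single-point calculation yields a barrier of 19.3 kcal/mol at PBE0-D3(BJ)/def2-TZVP//B3LYP-D3(BJ)/def2-SVP in the gas phase, in electronic energy, above the separated molecules.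

What separates the two sides of the drawn reaction? The optimised minima give a reaction energy of -5.5 kcal/mol at B3LYP-D3(BJ)/def2-SVP in the gas phase, in electronic energy, between the separate, relaxed molecules of the two sides. The first single point on these minima yields a reaction energy of 1.6 kcal/mol at B3LYP/6-31G(d)//B3LYP-D3(BJ)/def2-SVP in the gas phase, in electronic energy, between the separate, relaxed molecules of the two sides. The second brings a reaction energy of -8.3 kcal/mol at PBE0-D3(BJ)/def2-TZVP//B3LYP-D3(BJ)/def2-SVP in the gas phase, in electronic energy, between the separate, relaxed molecules of the two sides.

Now the barriers once again, as differences taken in the same order. With B3LYP-D3(BJ)/def2-SVP as the reference, B3LYP/6-31G(d)//B3LYP-D3(BJ)/def2-SVP gives a barrier, counted from the separated molecules, that is 7.7 kcal/mol higher, in electronic energy in the gas phase. Turning to the remaining single point, with B3LYP-D3(BJ)/def2-SVP as the reference, PBE0-D3(BJ)/def2-TZVP//B3LYP-D3(BJ)/def2-SVP gives a barrier, counted from the separated molecules, that is 1.5 kcal/mol higher, in electronic energy in the gas phase.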